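Question: for the closure of `C=C(C)C(O)=C(C)C` to `CC1=C(O)C(C)(C)C1`, how high is the barrier, how long is the forming bond at the transition state, and where on the path does that transition state lie?

The forecaster could see the two drawn structures, the list of bonds that change, and the level and medium asked about. It could see no energy, no distance and no bond order from the calculation. With labels the step is `C[C:9](=[CH2:7])[C:8](O)=[C:5](C)C>>C[C:9]1=[C:8](O)[C:5](C)(C)[CH2:7]1`. In the open molecule C7 is a methylene end joined to C9 by a double bond. C9 carries a methyl group and is joined to C8 by a single bond. C8 carries the hydroxyl group and is joined by a double bond to C5, which bears two methyl groups. In the product C5-C7 forms, so the four labelled carbons make a ring of four atoms. C9-C7 drops to a single bond, C8-C5 drops to a single bond, and C8-C9 rises to a double bond.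

The forecaster reasoned that the closure trades a pi bond for a sigma bond in a small ring, and it reasoned that the step should therefore cost energy. It thought that the barrier to closure should equal the barrier of the reverse opening plus that cost. The forecaster assumed a usual size for each of the two contributions, and it expected the methyl groups to take a small amount off. Since the forecaster judged the product to lie above the reactant, it expected a transition state closer to the ring than to the open chain. The forecaster pictured the two ends as already turned toward each other, and it expected C5-C7 to be a moderately stretched bond at that point.

Now the calculation, geometry first. The saddle point shows a C5-C7 distance of 2.24 Å at the transition state, and the closed ring shows a C5-C7 distance of 1.58 Å at the product end of the path. For the electronic side, bond orders are Wiberg bond orders in the IAO basis and charges are IAO charges, at B3LYP-D3(BJ)/def2-SVP. The calculation gives a bond order of 0.54 for C5-C7 at the transition state, and C5-C7 stands at 54% of its change in bond order. Around the ring it gives a bond order of 1.26 for C8-C5, a bond order of 1.47 for C8-C9 and a bond order of 1.35 for C9-C7. The charges on the two ends are 0.03 e on C5 and -0.27 e on C7. As for the course of the path, the path has a single stage.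

For the energies, the level is ωB97M-V/def2-TZVP//B3LYP-D3(BJ)/def2-SVP in the gas phase and the energies are given in electronic energy, unless something else is named; a barrier is counted from the minimum at the reactant end of the path. The calculation gives a barrier of 43.0 kcal/mol in electronic energy above the minimum at the reactant end of the path at ωB97M-V/def2-TZVP//B3LYP-D3(BJ)/def2-SVP in the gas phase. Between the two minima it gives a reaction energy of 1.4 kcal/mol in electronic energy between the minima at the two ends of the path at ωB97M-V/def2-TZVP//B3LYP-D3(BJ)/def2-SVP in the gas phase. Across the methods, on this one geometry the barrier in electronic energy above the minimum at the reactant end of the path in the gas phase comes to 41.0 kcal/mol at B3LYP-D3(BJ)/def2-SVP, 44.4 kcal/mol at M06-2X/def2-TZVP and 43.0 kcal/mol at ωB97M-V/def2-TZVP.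

The verdicts go item by item. On the barrier: the blind forecast of 40.0 kcal/mol for the barrier in electronic energy above the minimum at the reactant end of the path at ωB97M-V/def2-TZVP//B3LYP-D3(BJ)/def2-SVP in the gas phase came out 3.0 kcal/mol too low. On the forming bond: the blind forecast of 2.15 Å for C5-C7 at the transition state came out 0.09 Å too short, which counts as a hit. On the position of the transition state: the blind forecast that the transition state would be late does not hold: this is a central transition state.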